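The forecaster could see the structures, the bonds that change, the level and the medium. It saw no number of the calculation: no barrier, no length, no bond order.

The step as drawn is `O=C/[CH:4]=[CH:5]/[CH2:1][O:3][C:7]#[N:6]>>O=C[C@@H:4]([N:6]=[C:7]=[O:3])[CH:5]=[CH2:1]`.

As drawn, from left to right, this step is a [3,3]-sigmatropic rearrangement of an allylic cyanate or thiocyanate to an isocyanate or isothiocyanate.

What do the structures themselves show? The chain runs from the aldehyde group through C4 and C5 to C1, with a double bond between C4 and C5. C1 carries O3, O3 is joined to C7, and C7 is triple-bonded to N6. The bond N6-C4 forms and O3-C1 breaks. C1-C5 rises to a double bond and C5-C4 drops to a single bond. C7-O3 rises to a double bond and N6-C7 drops to a double bond. The aldehyde group stays on C4. At the transition state C4, C5, C1, O3, C7 and N6 form a ring of six atoms.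

What would somebody make of this from the drawing alone? The forecaster reasoned that the shift should be strongly downhill because an isocyanate should be more stable than a cyanate. A step of that kind should pass an early transition state. The forming bond N6-C4 should still be long there, and the breaking bond O3-C1 should be stretched only modestly.

The forecaster judged that a small open-chain molecule would reach the six-membered arrangement with ease. The forecaster argued that two features would raise the barrier all the same. The s-cis arrangement should cost energy through eclipsing. The aldehyde group on C4 should cost energy too, since its conjugation with the C5-C4 double bond would be given up in the product. The forecaster thought that an electron-poor C4 would also be a poorer partner for the weakly nucleophilic nitrogen, but that premise is mistaken: an electron-poor carbon is as a rule a better partner for a nucleophile, and the more electron-poor end of this alkene is C5.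

How long are the two bonds at the saddle point? Take the bond that breaks. The reactant has O3-C1 measuring 1.46 Å at the reactant end of the path. The optimised saddle point has O3-C1 measuring 2.01 Å at the transition state. The forecast of 1.98 Å for O3-C1 is 0.03 Å shorter than the calculated value and counts as a hit.

Now the bond that forms. The product has N6-C4 measuring 1.43 Å at the product end of the path. In the calculation the saddle point has N6-C4 measuring 2.43 Å at the transition state. The forecast of 2.25 Å for N6-C4 is 0.18 Å shorter than the calculated value.

How high is the climb? The setting, unless another is named: free energy (low modes after Grimme, 1 M), ωB97M-V/def2-TZVP//B3LYP-D3(BJ)/def2-SVP, the gas phase, with a barrier measured from the reactant at its lowest located minimum. The step as a whole carries a -25.8 kcal/mol reaction energy in free energy (low modes after Grimme, 1 M) between the reactant and the product, each at its lowest located minimum at ωB97M-V/def2-TZVP//B3LYP-D3(BJ)/def2-SVP in the gas phase. For the climb itself the calculation gives a barrier that comes to 20.4 kcal/mol in free energy (low modes after Grimme, 1 M) above the reactant at its lowest located minimum at ωB97M-V/def2-TZVP//B3LYP-D3(BJ)/def2-SVP in the gas phase. The blind forecast of 29.0 kcal/mol for the barrier in free energy (low modes after Grimme, 1 M) above the reactant at its lowest located minimum at ωB97M-V/def2-TZVP//B3LYP-D3(BJ)/def2-SVP in the gas phase lies 8.6 kcal/mol over the calculated value.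

The charges are IAO charges and the bond orders are of Wiberg's kind, in the IAO basis, at B3LYP-D3(BJ)/def2-SVP. How far have the bonds come at the saddle point? The two bonds that form and break show an N6-C4 bond order of 0.17 at the transition state and an O3-C1 bond order of 0.36. On the cyanate side of the ring the computed structure has a C7-O3 bond order of 1.52 and an N6-C7 bond order of 2.38. On the allyl side it has a C1-C5 bond order of 1.39 and a C5-C4 bond order of 1.54.

N6-C4 has made 16% of its change in bond order. O3-C1 has made 58% of its change in bond order. At the transition state, N6-C4 is less advanced than O3-C1. Along the path the bonds change in one stage, and along the path O3-C1 changes before N6-C4.

On average the two forming and breaking bonds stand at 37% of their change in bond order at the transition state. The blind forecast that the transition state would be early holds: the saddle point is early.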